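Which groups sit on the reacting atoms? In the nitrile oxide `[O-:4][N+:3]#[C:5]Br`, a bromine stands on C5. C5 is triply bonded to N3, which carries the formal positive charge and bears O4 with the formal negative charge. In `CCN(C)[C:1]#[N:2]`, C1 has its triple bond to N2 and a single bond to an amine nitrogen, and that nitrogen bears an ethyl and a methyl group.

What does the step make of these two molecules? The reaction as drawn is `Br[C:5]#[N+:3][O-:4].CCN(C)[C:1]#[N:2]>>CCN(C)[c:1]1[o:4][n:3][c:5](Br)[n:2]1`.

The step drawn here, read from left to right, is a 1,3-dipolar cycloaddition of a nitrile oxide to a cyano group.

Which new bonds appear? C5-N2 forms and O4-C1 forms, in the same step. N2 thereby bonds to the carbon bearing bromine, and O4 to the carbon bearing the amine nitrogen.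

What becomes of the two triple bonds? C5-N3 and N2-C1, each triple in the reactants, stand as ring bonds in the product `CCN(C)[c:1]1[n:2][c:5](Br)[n:3][o:4]1`. The formal charges on N3 and O4 are absent from that structure.

What shape do the reacting atoms take? At the saddle point they form a ring of five atoms, made up of C1, N2, C5, N3 and O4.

A solvent model enters by single points alone, on the geometries optimised in the gas phase; all barriers rest on electronic energies from B3LYP-D3(BJ)/def2-SVP; the zero of every barrier is the separated molecules. In the gas phase this step's barrier is 7.0 kcal/mol; in a conductor-like polarizable continuum model of acetonitrile it is 11.8 kcal/mol: the change of medium shifts the barrier by +4.8 kcal/mol. Across the 66 steps counted in this class, the shifts centre on a median of +3.7 kcal/mol, with eight of ten inside +2.7 kcal/mol to +5.1 kcal/mol; this step, itself counted, lies within that span. Turning to a further step of this class, add 3.7 kcal/mol to the value in the gas phase, and the result estimates that step's barrier in the conductor-like model of acetonitrile; the margin on that is 1.4 kcal/mol, the span's greatest distance from the median; no error of a continuum model is in that margin, only the spread of the shift. Taking this step as the case, 7.0 kcal/mol plus 3.7 kcal/mol is 10.7 kcal/mol, and the calculation in the conductor-like model of acetonitrile has 11.8 kcal/mol, so that 1.1 kcal/mol lies between the two, inside the margin; had nothing been added, 4.8 kcal/mol would lie between the two.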